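`C[C:5]1(C)[O:9][CH:8]=[C:3]1C(=O)C(F)(F)F>>C[C:5](C)=[C:3](C(=O)C(F)(F)F)[CH:8]=[O:9]`

`CC[C:3]1=[CH:8][O:9][C:5]1(C)C>>CC[C:3]([CH:8]=[O:9])=[C:5](C)C`

One class holds both reactions shown: taken from left to right as drawn, either one is a four-electron ring opening of a 2H-oxete.

The trifluoroacetyl member and the ethyl member share the same core: a four-membered ring of C3, C8, O9 and C5, with two methyl groups on C5 and one hydrogen on C8. On the left-hand side of each reaction, that ring is closed through O9, which is bonded to both C5 and C8, and the double bond of the ring lies between C8 and C3. On the right-hand side, the ring is gone and each molecule is an open-chain aldehyde, with O9 at the end of the chain and C8 as the aldehyde carbon. O9-C5 breaks, and no new pair of atoms becomes bonded. O9-C8 rises to a double bond, C3-C5 rises to a double bond, and C8-C3 drops to a single bond. The one group that is changed is the substituent on C3. In the trifluoroacetyl member it is a trifluoroacetyl group, joined through its carbonyl carbon. In the ethyl member it is an ethyl group, joined through its methylene carbon. On both sides of both reactions, this group stands directly on C3, an atom whose bonds change, and next to C5 and C8.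

The same structures, those optimised at B3LYP-D3(BJ)/def2-SVP, are used at both levels; either member's reaction energy is a difference between the reactant and the product, each at its lowest located minimum: right-hand side less left-hand side; a difference of 1.0 kcal/mol or less is too close to call; above that, the lower reaction energy is the more negative or less positive one; gas phase and electronic energy are common to the four reaction energies.

The reaction energies at B3LYP/def2-SVP are -12.3 kcal/mol (the trifluoroacetyl member) and -22.1 kcal/mol (the ethyl member): the ethyl member is lower in reaction energy by 9.8 kcal/mol.

At B3LYP-D3(BJ)/def2-SVP the reaction energy of the trifluoroacetyl member is -13.3 kcal/mol and that of the ethyl member -23.0 kcal/mol; the ethyl member's reaction energy is the lower of the two, by 9.7 kcal/mol.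

Subtracting the trifluoroacetyl member's reaction energy from the ethyl member's gives the energy of a formal exchange: the ethyl member's reaction forwards, the trifluoroacetyl member's backwards.

The shifts from B3LYP/def2-SVP to B3LYP-D3(BJ)/def2-SVP are -1.0 kcal/mol (the trifluoroacetyl member) and -0.9 kcal/mol (the ethyl member); the difference was -9.8 kcal/mol and becomes -9.7 kcal/mol: a change of 0.1 kcal/mol.

Within the class (367 counted pairs from 263 reactions), this change of level shifts a reaction energy by 0.6 kcal/mol and the difference within a pair by 0.3 kcal/mol, median sizes; in eight pairs out of ten the difference changes by at most 0.6 kcal/mol; of 309 pairs with a lower member at B3LYP/def2-SVP, that member is still the lower at B3LYP-D3(BJ)/def2-SVP in 296, the other one in none, and the call is too close in 13; this pair was itself counted for the class.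

On a further pair from this class, estimate the difference at B3LYP-D3(BJ)/def2-SVP by the one at B3LYP/def2-SVP; eight times out of ten the two lie within 0.6 kcal/mol; the lower member stays the lower in 296 of 309 pairs that can be ranked; for a single reaction energy the median shift is 0.6 kcal/mol: at least twice a difference's 0.3 kcal/mol; agreement between the two settings is counted; the accuracy of either level is a separate matter.

The rule, applied to this pair, misses by 0.1 kcal/mol, within the 0.6 kcal/mol allowed; the ranking is the same both times: the ethyl member lies lower at B3LYP/def2-SVP and at B3LYP-D3(BJ)/def2-SVP.

How often such an estimate holds was counted on some computed cases of the class; for further cases it may hold less often.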